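Groups first, reading off `N#C[C@@:7]12[CH:4]=[CH:8][C@@H:2]([CH2:11][CH2:6]1)[C:10](C#N)=[C:5]2C#N>>N#C[c:7]1[cH:4][cH:8][cH:2][c:10](C#N)[c:5]1C#N.[CH2:11]=[CH2:6]`: there are cyano groups on C7, C5 and C10. C7 is a bridgehead, and the other bridgehead, C2, carries a hydrogen. The double bond C10-C5 has a cyano group at each end, and the double bond C4-C8 has hydrogens on both carbons. A bridge of two methylene carbons, C11 and C6, ties C2 to C7.

As drawn, from left to right, this step is a retro-Diels-Alder loss of an alkene from a bicyclooctadiene to an arene.

C7-C6 and C2-C11 are the two bonds that break, and C11-C6 rises to a double bond in the leaving ethylene, `C=C`. What stays behind is the arene `N#Cc1cccc(C#N)c1C#N`.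

Before any numbers, the reasoning from the structures. The forecaster reasoned that the two bridge bonds should break together. It expected the cyano groups to weaken the bridgehead bonds somewhat. It reasoned that they should also stabilize the transition state slightly. For the overall energy, the forecaster reasoned that breaking two single bonds should cost more than the new pi bond of ethylene returns. It expected the stabilization of the new ring and the opening of the bicycle to nearly cancel that cost. The products should then lie somewhat below the reactant.

Now the climb. What follows is electronic energy at ωB97M-V/def2-TZVP on geometries from B3LYP-D3(BJ)/def2-SVP in the gas phase, with each barrier counted from the reactant at its lowest located minimum, wherever nothing else is named.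

The saddle point stands at a 34.9 kcal/mol barrier at ωB97M-V/def2-TZVP//B3LYP-D3(BJ)/def2-SVP in the gas phase, in electronic energy, above the reactant at its lowest located minimum.

The blind forecast of 33.0 kcal/mol for the barrier in electronic energy above the reactant at its lowest located minimum at ωB97M-V/def2-TZVP//B3LYP-D3(BJ)/def2-SVP in the gas phase came out 1.9 kcal/mol too low, which counts as a hit.

The minimum at the reactant end of the path is a starting point of its own, and from there the calculation has a 34.9 kcal/mol barrier at ωB97M-V/def2-TZVP//B3LYP-D3(BJ)/def2-SVP in the gas phase, in electronic energy, above the minimum at the reactant end of the path.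

Next, same structures, different levels: one set of structures, the saddle point and the minima on both sides as optimised at B3LYP-D3(BJ)/def2-SVP, gives a barrier in electronic energy above the reactant at its lowest located minimum in the gas phase of 27.6 kcal/mol at B3LYP-D3(BJ)/def2-SVP, 25.3 kcal/mol at B3LYP-D3(BJ)/def2-TZVP, 32.2 kcal/mol at M06-2X/6-311+G(d,p), 33.5 kcal/mol at M06-2X/6-31G(d) and 34.9 kcal/mol at ωB97M-V/def2-TZVP.

Set against the geometry's own level, going from B3LYP-D3(BJ)/def2-SVP to B3LYP-D3(BJ)/def2-TZVP//B3LYP-D3(BJ)/def2-SVP, in electronic energy in the gas phase, lowers the barrier, counted from the reactant at its lowest located minimum, by 2.3 kcal/mol.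

The second family of levels goes the other way in sign: going from B3LYP-D3(BJ)/def2-SVP to M06-2X/6-311+G(d,p)//B3LYP-D3(BJ)/def2-SVP, in electronic energy in the gas phase, raises the barrier, counted from the reactant at its lowest located minimum, by 4.6 kcal/mol.

With the other basis set, going from B3LYP-D3(BJ)/def2-SVP to M06-2X/6-31G(d)//B3LYP-D3(BJ)/def2-SVP, in electronic energy in the gas phase, raises the barrier, counted from the reactant at its lowest located minimum, by 5.9 kcal/mol.

Then, going from the gas phase to a conductor-like polarizable continuum model of acetonitrile at B3LYP-D3(BJ)/def2-SVP, in electronic energy, moves the barrier, counted from the reactant at its lowest located minimum, by 0.7 kcal/mol: the two values count as about the same.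

With the second acetonitrile model, going from the gas phase to the SMD (solvation model based on density) continuum model of acetonitrile at B3LYP-D3(BJ)/def2-SVP, in electronic energy, moves the barrier, counted from the reactant at its lowest located minimum, by 0.2 kcal/mol: the two values count as about the same.

For toluene, going from the gas phase to a conductor-like polarizable continuum model of toluene at B3LYP-D3(BJ)/def2-SVP, in electronic energy, moves the barrier, counted from the reactant at its lowest located minimum, by 0.3 kcal/mol: the two values count as about the same.

And with the second toluene model, going from the gas phase to the SMD (solvation model based on density) continuum model of toluene at B3LYP-D3(BJ)/def2-SVP, in electronic energy, moves the barrier, counted from the reactant at its lowest located minimum, by 0.3 kcal/mol: the two values count as about the same.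

Where the step leads is the last question.

The path ends with a 1.4 kcal/mol reaction energy at ωB97M-V/def2-TZVP//B3LYP-D3(BJ)/def2-SVP in the gas phase, in electronic energy, between the minima at the two ends of the path.

The geometry's own level has a -4.1 kcal/mol reaction energy at B3LYP-D3(BJ)/def2-SVP in the gas phase, in electronic energy, between the minima at the two ends of the path.

The separated products come to a 5.2 kcal/mol reaction energy at ωB97M-V/def2-TZVP//B3LYP-D3(BJ)/def2-SVP in the gas phase, in electronic energy, between the separate, relaxed molecules of the two sides.

The blind forecast of -7.0 kcal/mol for the reaction energy in electronic energy between the separate, relaxed molecules of the two sides at ωB97M-V/def2-TZVP//B3LYP-D3(BJ)/def2-SVP in the gas phase came out 12.2 kcal/mol too low.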